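The bonds that have to be made and broken are read from the atom labels of `O[CH3:5].[H]/[N:7]=[CH:2]/[CH:4]=[C:6]=C>>C=[C:6](/[CH:4]=[CH:2]\[NH2:7])[CH2:5]O`. A carbon-carbon bond forms, a hydrogen-nitrogen bond forms, a carbon-hydrogen bond breaks, a carbon-carbon single bond becomes a double bond, a carbon-carbon double bond becomes a single bond and a carbon-nitrogen double bond becomes a single bond: this step and the other members of its class, steps that start from two molecules, taken from a public data set and computed anew, share this pattern of bonds. In the steps of one class the same bonds change and the same ones share an atom; the members have at most 9 non-hydrogen atoms. One molecule is methanol, `O[CH3:5]`: C5 is its carbon, bound to the oxygen of the hydroxyl group, and H5 is one of the three hydrogens on C5. The other molecule, `[H]/[N:7]=[CH:2]/[CH:4]=[C:6]=C`, is an open chain of four carbons and one nitrogen. N7 bears one hydrogen and is double-bonded to C2. C2 bears one hydrogen and is joined by a single bond to C4. C4 also bears one hydrogen and is double-bonded to C6, the middle carbon of an allene whose other end is a terminal methylene. C5-C6 forms between the two molecules. C5-H5 breaks and N7-H5 forms, which passes H5 from the carbon of methanol to the nitrogen of the chain. In the same step, N7-C2 drops to a single bond, C4-C2 rises to a double bond and C6-C4 drops to a single bond. At the saddle point the reacting atoms C5, H5, N7, C2, C4 and C6 form a ring of six atoms. The product `C=[C:6](/[CH:4]=[CH:2]\[NH2:7])[CH2:5]O` bears a hydroxymethyl group on C6, built on C5, and an amino group on C2, whose nitrogen N7 now holds the former H5. Electronic energies in the gas phase, barriers from the separated molecules; both levels on geometries from B3LYP-D3(BJ)/def2-SVP. At M06-2X/def2-TZVP this step's barrier is 42.9 kcal/mol, at ωB97M-V/def2-TZVP 44.0 kcal/mol: a move by +1.1 kcal/mol. The class's own record, 51 steps computed alike: a median move of +0.7 kcal/mol, eight of ten from -0.1 kcal/mol to +1.1 kcal/mol: this step lies at the upper edge of that span. A median move of +0.7 kcal/mol is less than the scatter around it: the allowance counts for more than the median; the barrier at ωB97M-V/def2-TZVP of a next step computed alike is estimated by its barrier at M06-2X/def2-TZVP with the class's median added, give or take 0.8 kcal/mol: it held in eight of ten or more of these steps. If nothing is added, this step's barrier at M06-2X/def2-TZVP is 1.1 kcal/mol off the one at ωB97M-V/def2-TZVP; adding the median gives 43.6 kcal/mol and leaves 0.4 kcal/mol: within the allowance. This step is itself among the 51 steps counted.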